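`Clc1ccc([C:4]#[N+:7][S-:5])cc1.CS[C:6]#[CH:2]>>CS[c:6]1[c:4](-c2ccc(Cl)cc2)[n:7][s:5][cH:2]1`

`Clc1ccc([C:4]#[N+:7][S-:5])cc1.C[C:6]#[CH:2]>>C[c:6]1[c:4](-c2ccc(Cl)cc2)[n:7][s:5][cH:2]1`

One class holds both reactions shown: taken from left to right as drawn, either one is a 1,3-dipolar cycloaddition of a nitrile sulfide to an alkyne.

The single change between the two structures is the group on C6 of the alkyne: the methylthio member carries a methylthio group there, bonded through its sulfur atom, and the methyl member carries a methyl group. On the left-hand side of each reaction stand two molecules. One is the same nitrile sulfide in both members, with the chain C4, N7, S5 and a chlorophenyl ring on C4. The other is the terminal alkyne, in which C6 and C2 share a triple bond and C2 bears hydrogen. On the right-hand side of each reaction stands one molecule, with a five-membered ring of C4, N7, S5, C2 and C6. Two bonds are new on that side: C4-C6 and S5-C2. No bond between two atoms is gone. C4-N7 and C6-C2, triple bonds on the left-hand side, are ring bonds on the right-hand side and triple no longer. The changed group sits directly on an atom whose bonds change, on each side: on the alkyne carbon C6 on the left-hand side, and on the ring carbon C6, between C4 and C2, on the right-hand side.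

One definition serves both members: right-hand side less left-hand side, taken between the separate, relaxed molecules of the two sides; what is compared throughout is the reaction energy at B3LYP-D3(BJ)/def2-SVP in the gas phase; the four numbers rest on the structures optimised at B3LYP-D3(BJ)/def2-SVP, on which the harmonic frequencies are computed at the same level; lower means further towards the negative; at 1.0 kcal/mol or less apart, two reaction energies are too close to call; the conditions behind a free energy are an ideal gas at 1 atm for each molecule, and 298.15 K; two molecules end as one in both reactions: translation and rotation are given up for vibration, a loss of entropy that the free energy counts and the electronic energy does not. For the reaction energy in electronic energy the calculation returns -79.4 kcal/mol for the methylthio member and -77.2 kcal/mol for the methyl member, so that the methylthio member lies 2.2 kcal/mol lower. The methylthio member has a reaction energy of -61.5 kcal/mol in free energy, the methyl member one of -60.2 kcal/mol: a difference of 1.3 kcal/mol, and the methylthio member lies lower. On paper, the methyl member's reaction forwards and the methylthio member's backwards add up to an exchange, whose energy is the methyl member's reaction energy less the methylthio member's. The step from electronic energy to free energy changes the reaction energy of the methylthio member by +17.9 kcal/mol and that of the methyl member by +17.0 kcal/mol; the difference between the two changes by 0.9 kcal/mol, from +2.2 kcal/mol to +1.3 kcal/mol. For 363 pairs from 281 reactions of the class, the median shift of a reaction energy is 16.9 kcal/mol in size, the median change of a difference 0.3 kcal/mol; eight in ten differences change by 0.8 kcal/mol or less; of 186 pairs with a lower member in electronic energy, that member is still the lower in free energy in 170, the other one in none, and the call is too close in 16; this pair is part of that count. For one more pair from the class, the difference in electronic energy is kept as the estimate in free energy, with 0.8 kcal/mol either way covering eight cases out of ten; of the 186 ranked pairs the ranking survives in 170; the 0.3 kcal/mol of a difference compares with 16.9 kcal/mol for a reaction energy on its own: at least double; the counts compare one setting with the other and give no verdict on the harmonic treatment. For this pair the rule is off by 0.9 kcal/mol, a miss outside the 0.8 kcal/mol that covers eight pairs in ten; the methylthio member stays the lower member, in electronic energy and in free energy.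

How often such an estimate holds was counted on some computed cases of the class; for further cases it may hold less often.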